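Notes to self on the imine series. Read the drawing before any energy. The diene is `FC(F)(F)[C:4]([CH:6]=[CH2:3])=[CH2:8]`: the trifluoromethyl group sits on C4, an inner carbon next to the reacting end C8, and C6 is the other inner carbon, next to the reacting end C3. In the ethyl member the imine is `CC/[CH:1]=[N:9]/C`, with a methyl group on N9 and an ethyl group on C1. The whole step as drawn is `FC(F)(F)[C:4]([CH:6]=[CH2:3])=[CH2:8].CC/[CH:1]=[N:9]/C>>CC[C@@H:1]1[CH2:8][C:4](C(F)(F)F)=[CH:6][CH2:3][N:9]1C`.

Two bonds form, C8-C1 and C3-N9, and the reacting atoms make a ring of six atoms at the transition state. C1-N9 drops to a single bond. C8-C4 drops to a single bond, C6-C3 drops to a single bond, and C4-C6 rises to a double bond.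

One position varies across the four members: the group on C1, right on a reacting atom. The diene and the methyl group on N9 stay the same throughout. The other three imines are `C/[N:9]=[CH:1]/C1OCCO1` with the 1,3-dioxolan-2-yl group, `C/[N:9]=[CH:1]/c1ccncc1` with the 4-pyridyl group and `C/[N:9]=[CH:1]/C1CC1` with the cyclopropyl group. Grouping as drawn: ethyl is the open chain, and the other three are rings bound to C1 through a ring carbon. The 1,3-dioxolan-2-yl ring has five atoms, and the carbon bound to C1 carries both of its oxygens. The 4-pyridyl ring has six atoms, with its nitrogen across from the carbon bound to C1 and double bonds drawn in the ring. The cyclopropyl ring has three carbons.

The forecaster reasoned that the group on C1 would set the barrier through how well it accommodated the partial bond and charge building at C1. The forecaster expected that the 4-pyridyl member would have the lowest barrier, because its ring would lower the imine's empty orbital and delocalize whatever developed at C1. It reasoned that the cyclopropyl member would come second, because its bent bonds would stabilize that developing character and no reactant conjugation would be lost. The forecaster thought that the 1,3-dioxolan-2-yl member would come third; it reasoned that the two oxygens would lower the empty orbital somewhat but that the group would offer no delocalization. The forecaster argued that the ethyl group would neither lower the empty orbital nor stabilize the forming bond, and it judged that this member would have the highest barrier.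

Conventions before any energy: unless the sentence names something else, read every energy as electronic energy at ωB97M-V/def2-TZVP on geometries from B3LYP-D3(BJ)/def2-SVP in the gas phase and every barrier as measured from the separated molecules.

How high are the four barriers? The blind forecast that the barriers would rise in the order the 4-pyridyl member, the cyclopropyl member, the 1,3-dioxolan-2-yl member and the ethyl member does not hold: in rising order of the barrier in electronic energy above the separated molecules at ωB97M-V/def2-TZVP//B3LYP-D3(BJ)/def2-SVP in the gas phase: the 1,3-dioxolan-2-yl member, 19.0 kcal/mol, and the 4-pyridyl member, 19.6 kcal/mol, about the same; the cyclopropyl member, 21.3 kcal/mol, and the ethyl member, 21.6 kcal/mol, about the same. Across the series the calculation has a range of 2.6 kcal/mol between the lowest and the highest value of the barrier in electronic energy above the separated molecules at ωB97M-V/def2-TZVP//B3LYP-D3(BJ)/def2-SVP in the gas phase in the series. For comparison it also has a range of 5.3 kcal/mol between the lowest and the highest value of the barrier in electronic energy above the separated molecules at B3LYP-D3(BJ)/def2-SVP in the gas phase in the series.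

Now the reaction energies. For the ethyl member the calculation has a reaction energy of -36.0 kcal/mol in electronic energy between the separate, relaxed molecules of the two sides at ωB97M-V/def2-TZVP//B3LYP-D3(BJ)/def2-SVP in the gas phase for the ethyl member. The 1,3-dioxolan-2-yl member comes with a reaction energy of -39.4 kcal/mol in electronic energy between the separate, relaxed molecules of the two sides at ωB97M-V/def2-TZVP//B3LYP-D3(BJ)/def2-SVP in the gas phase for the 1,3-dioxolan-2-yl member. Next comes a reaction energy of -35.1 kcal/mol in electronic energy between the separate, relaxed molecules of the two sides at ωB97M-V/def2-TZVP//B3LYP-D3(BJ)/def2-SVP in the gas phase for the 4-pyridyl member. The cyclopropyl member has a reaction energy of -36.2 kcal/mol in electronic energy between the separate, relaxed molecules of the two sides at ωB97M-V/def2-TZVP//B3LYP-D3(BJ)/def2-SVP in the gas phase for the cyclopropyl member. Does the reaction energy go along with the barrier here?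

Among the four members, in two of the three pairs that differ in both, the lower barrier in electronic energy above the separated molecules at ωB97M-V/def2-TZVP//B3LYP-D3(BJ)/def2-SVP in the gas phase goes with the lower reaction energy between the separate, relaxed molecules of the two sides, in the other one with the higher: the two do not go one way together; in one further pair the barrier differs though the reaction energy does not.

Next, the forming bonds, one at a time. In the optimised structures, in rising order of the length of C8-C1 at the transition state: the 1,3-dioxolan-2-yl member, 2.31 Å; the ethyl member, 2.55 Å; the 4-pyridyl member, 2.70 Å, and the cyclopropyl member, 2.73 Å, about the same. Does the C8-C1 distance go along with the barrier?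

Among the four members, in two of the three pairs that differ in both, the lower barrier in electronic energy above the separated molecules at ωB97M-V/def2-TZVP//B3LYP-D3(BJ)/def2-SVP in the gas phase goes with the shorter C8-C1 distance at the transition state, in the other one with the longer: the two do not go one way together; in one further pair the barrier differs though that distance does not.

The other forming bond is C3-N9. Here the calculation has this, in rising order of the length of C3-N9 at the transition state: the cyclopropyl member, 1.81 Å; the 4-pyridyl member, 1.85 Å; the ethyl member, 1.89 Å; the 1,3-dioxolan-2-yl member, 2.02 Å. Does the C3-N9 distance go along with the barrier?

Among the four members, in three of the four pairs that differ in both, the lower barrier in electronic energy above the separated molecules at ωB97M-V/def2-TZVP//B3LYP-D3(BJ)/def2-SVP in the gas phase goes with the longer C3-N9 distance at the transition state, in the other one with the shorter.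

Bond orders come next. By bond order is meant the Wiberg bond order in the IAO basis, at B3LYP-D3(BJ)/def2-SVP. On the place of the saddle point along the path, the transition state is early in all four members. Bond by bond, C8-C1 has covered 32% of the way to its product bond order at the transition state of the 1,3-dioxolan-2-yl member, and C3-N9 has covered 43% of the way to its product bond order. Turning to ethyl, at the transition state of the ethyl member, C3-N9 is further along than C8-C1. There C8-C1 has covered 23% of the way to its product bond order at the transition state of the ethyl member, and C3-N9 has covered 50% of the way to its product bond order. Same question for the 4-pyridyl imine: C3-N9 is further along than C8-C1 at the transition state of the 4-pyridyl member. Bond by bond there, C8-C1 has covered 18% of the way to its product bond order at the transition state of the 4-pyridyl member, and C3-N9 has covered 53% of the way to its product bond order. Last member, cyclopropyl: C3-N9 is further along than C8-C1 at the transition state of the cyclopropyl member. To close the notes, C8-C1 has covered 18% of the way to its product bond order at the transition state of the cyclopropyl member, and C3-N9 has covered 56% of the way to its product bond order.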